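`COC(OC)[C@H:4]([CH:8]=[CH2:1])[N+:3](C)(C)[O-:7]`

Start with C4 in the structure on the left of the arrow below. It carries a hydrogen, the nitrogen N3, a vinyl group built from C8 and C1, and a carbon with two methoxy groups. And N3? It bears two methyl groups and the oxygen O7, with a formal plus charge on N3 and a formal minus charge on O7. Here is the whole step as drawn: `COC(OC)[C@H:4]([CH:8]=[CH2:1])[N+:3](C)(C)[O-:7]>>COC(OC)/[CH:4]=[CH:8]/[CH2:1][O:7][N:3](C)C`.

What has changed across the arrow? O7 now sits on C1 and N3 has parted from C4, so the C1-O7 bond forms and the C4-N3 bond breaks. The C1-C8 bond drops to a single bond, and the C8-C4 bond rises to a double bond. The nitrogen keeps its oxygen and its two methyl groups, and both formal charges are gone. As drawn, from left to right, this step is a [2,3]-Meisenheimer rearrangement of an allylic amine oxide.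

The saddle point and the minima on both sides were optimised at B3LYP-D3(BJ)/def2-SVP. Every other level you will meet here is a single point on those geometries. So you have two open questions. How high is the barrier of this step? And how far do its barrier and its reaction energy differ from level to level?

What follows is electronic energy at B3LYP-D3(BJ)/def2-SVP in the gas phase, with each barrier counted from the reactant at its lowest located minimum, wherever nothing else is named. For this saddle point the calculation gives a barrier of 8.9 kcal/mol above the reactant at its lowest located minimum, in electronic energy at B3LYP-D3(BJ)/def2-SVP in the gas phase. The step as a whole comes with a reaction energy of -14.2 kcal/mol between the reactant and the product, each at its lowest located minimum, in electronic energy at B3LYP-D3(BJ)/def2-SVP in the gas phase.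

Now take the other levels in turn, beginning with the one whose name opens with the same letters: B3LYP/6-31G(d). On this saddle point you get a barrier of 10.5 kcal/mol above the reactant at its lowest located minimum, in electronic energy at B3LYP/6-31G(d)//B3LYP-D3(BJ)/def2-SVP in the gas phase. Between the two ends of the step you find a reaction energy of -18.3 kcal/mol between the reactant and the product, each at its lowest located minimum, in electronic energy at B3LYP/6-31G(d)//B3LYP-D3(BJ)/def2-SVP in the gas phase. From B3LYP-D3(BJ)/def2-SVP to B3LYP/6-31G(d)//B3LYP-D3(BJ)/def2-SVP the barrier, counted from the reactant at its lowest located minimum, rises by 1.6 kcal/mol; both barriers are in electronic energy in the gas phase.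

What does M06-2X/6-311+G(d,p) make of the step? Its single points yield a barrier of 20.3 kcal/mol above the reactant at its lowest located minimum, in electronic energy at M06-2X/6-311+G(d,p)//B3LYP-D3(BJ)/def2-SVP in the gas phase. For the reaction as drawn you have a reaction energy of -10.8 kcal/mol between the reactant and the product, each at its lowest located minimum, in electronic energy at M06-2X/6-311+G(d,p)//B3LYP-D3(BJ)/def2-SVP in the gas phase. And the shift? From B3LYP-D3(BJ)/def2-SVP to M06-2X/6-311+G(d,p)//B3LYP-D3(BJ)/def2-SVP the barrier, counted from the reactant at its lowest located minimum, rises by 11.4 kcal/mol; both barriers are in electronic energy in the gas phase.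

The two remaining levels carry the same basis set in their names. Take PBE0-D3(BJ)/def2-TZVP now. Here the saddle point stands at a barrier of 14.5 kcal/mol above the reactant at its lowest located minimum, in electronic energy at PBE0-D3(BJ)/def2-TZVP//B3LYP-D3(BJ)/def2-SVP in the gas phase. The two ends of the step are separated by a reaction energy of -11.7 kcal/mol between the reactant and the product, each at its lowest located minimum, in electronic energy at PBE0-D3(BJ)/def2-TZVP//B3LYP-D3(BJ)/def2-SVP in the gas phase. From B3LYP-D3(BJ)/def2-SVP to PBE0-D3(BJ)/def2-TZVP//B3LYP-D3(BJ)/def2-SVP the barrier, counted from the reactant at its lowest located minimum, rises by 5.6 kcal/mol; both barriers are in electronic energy in the gas phase.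

That leaves ωB97M-V/def2-TZVP. What do you find there? You find a barrier of 19.9 kcal/mol above the reactant at its lowest located minimum, in electronic energy at ωB97M-V/def2-TZVP//B3LYP-D3(BJ)/def2-SVP in the gas phase. The step as drawn has a reaction energy of -11.5 kcal/mol between the reactant and the product, each at its lowest located minimum, in electronic energy at ωB97M-V/def2-TZVP//B3LYP-D3(BJ)/def2-SVP in the gas phase. From B3LYP-D3(BJ)/def2-SVP to ωB97M-V/def2-TZVP//B3LYP-D3(BJ)/def2-SVP the barrier, counted from the reactant at its lowest located minimum, rises by 11.0 kcal/mol; both barriers are in electronic energy in the gas phase.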